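`O=[C:7]1[CH:8]=[C:6](c2ccccc2)[C@@H:9]1Cl`

The bonds at stake are C7-C9, which has to break, and C7-C8, C6-C9 and C8-C6, which change their order, in this reaction: `O=[C:7]1[CH:8]=[C:6](c2ccccc2)[C@@H:9]1Cl>>O=[C:7]=[CH:8]/[C:6](c1ccccc1)=[CH:9]\Cl`. The step drawn here, read from left to right, is an electrocyclic ring opening of a cyclobutenone to a vinylketene.

What is the starting molecule? It is a ring of four carbon atoms. The ring holds one carbon-oxygen double bond outside it and one carbon-carbon double bond within it.

Which atom carries what? C7 is the carbonyl carbon, and it is bonded to C8 and to C9. C8 carries one hydrogen and is double-bonded to C6. C6 carries the phenyl group and is also bonded to C9. C9 carries a chlorine atom and a hydrogen, and it is the one stereocentre of the molecule, drawn with a defined configuration. The chlorine atom therefore sits directly on a reacting atom, next to the carbonyl carbon on one side and next to the phenyl-bearing carbon on the other.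

Which connection is lost? C7-C9 breaks. Nothing enters or leaves, and no bond forms between atoms that were apart: reactant and product are isomers. The four carbons stay linked in the sequence C7, C8, C6, C9, now as an open chain.

What becomes of the three links that stay? C7-C8 rises to a double bond. C6-C9 rises to a double bond. C8-C6 drops to a single bond.

What does the product look like, then? At one end of the chain stands the ketene unit: C7 is double-bonded to its oxygen and to C8, and C8 keeps its hydrogen. In the middle, C6 still carries the phenyl group. At the other end, C9 still carries its chlorine atom and its hydrogen, and it is a stereocentre no longer. The double bond between C6 and C9 is drawn with a defined geometry instead, the chlorine atom on the side of C8 and opposite the phenyl group.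

Energies are electronic, at B3LYP-D3(BJ)/def2-SVP in the gas phase, counted from the minimum at the reactant end of the path; how far a bond has come means the share made of its change in Wiberg bond order between the path's two ends. The barrier comes to 32.5 kcal/mol, the reaction energy to -0.4 kcal/mol. At the saddle point C7-C9 measures 2.16 Å (bond order 0.38). The breaking bond has come 61% of its way at the saddle point; the 632 steps of its class computed alike show a median of 59%, eight of ten between 56% and 63%: this step lies inside that span. These steps split at their median reaction energy, -1.5 kcal/mol: the half with the lower reaction energies has its saddle points at a median of 58%, the other half at 60%: in this class the bonds have come less far at the saddle points of the steps with the lower reaction energies; this step is of the half with the higher reaction energies. From class to class: of the 87 classes computed alike, the third whose median reaction energies are the most downhill (-107.9 kcal/mol to -31.5 kcal/mol) has its classes' saddle points at a median of 27%, the middle third 39%, the third at the uphill end (-9.5 kcal/mol to +39.7 kcal/mol) 51%; this step's class, at -1.5 kcal/mol, is of the last third; for related steps textbooks know this direction, the more downhill the earlier the saddle point, as the Hammond postulate.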